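`CO[C:1]([O:5][CH2:2][C:6](OC(F)(F)F)=[CH2:4])=[CH2:3]`

Two bonds carry this step: C3-C4 forms and O5-C2 breaks. The starting molecule is `CO[C:1]([O:5][CH2:2][C:6](OC(F)(F)F)=[CH2:4])=[CH2:3]`, in which O5 links C1 to the methylene C2, C1 bears a methoxy group and the terminal methylene C3, and C6 bears the trifluoromethoxy group and the terminal methylene C4.

What happens to the bonds in between? In the drawn structures C1-O5 rises to a double bond, and C2-C6 rises to a double bond. C3-C1 drops to a single bond, and C6-C4 drops to a single bond. The outcome is `CO[C:1](=[O:5])[CH2:3][CH2:4][C:6](OC(F)(F)F)=[CH2:2]`, a methyl ester whose chain now runs from C1 through C3 and C4 to C6.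

What shape does the saddle point take? The reacting atoms C1, C3, C4, C6, C2 and O5 form a ring of six atoms there, and the optimised structure has it as a boat. The saddle point and the minima on both sides were optimised at B3LYP-D3(BJ)/def2-SVP, in the gas phase; every other level enters as a single point on those geometries.

How high is the climb, and how does the number differ from one level to the next? A convention comes ahead of any energy: barriers are counted from the reactant at its lowest located minimum; unless something else is named they are given in electronic energy, in the gas phase, at B3LYP-D3(BJ)/def2-SVP.

At the geometry's own level the calculation finds a barrier in electronic energy above the reactant at its lowest located minimum at B3LYP-D3(BJ)/def2-SVP in the gas phase that comes to 23.6 kcal/mol.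

What do the remaining levels say of the same saddle point? Taking them by name, the next entry is a barrier in electronic energy above the reactant at its lowest located minimum at B3LYP/6-31G(d)//B3LYP-D3(BJ)/def2-SVP in the gas phase that comes to 24.2 kcal/mol. Then come the two levels that share a further name: the computed values are a barrier in electronic energy above the reactant at its lowest located minimum at M06-2X/6-311+G(d,p)//B3LYP-D3(BJ)/def2-SVP in the gas phase that comes to 29.3 kcal/mol and a barrier in electronic energy above the reactant at its lowest located minimum at M06-2X/def2-TZVP//B3LYP-D3(BJ)/def2-SVP in the gas phase that comes to 29.8 kcal/mol. The closing pair yields a barrier in electronic energy above the reactant at its lowest located minimum at PBE0-D3(BJ)/def2-SVP//B3LYP-D3(BJ)/def2-SVP in the gas phase that comes to 26.2 kcal/mol and a barrier in electronic energy above the reactant at its lowest located minimum at PBE0-D3(BJ)/def2-TZVP//B3LYP-D3(BJ)/def2-SVP in the gas phase that comes to 24.8 kcal/mol.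

Where does the product lie against the reactant? At the geometry's own level the step has a -37.3 kcal/mol reaction energy in electronic energy between the separate, relaxed molecules of the two sides at B3LYP-D3(BJ)/def2-SVP in the gas phase. For the other levels the answers begin with a -39.2 kcal/mol reaction energy in electronic energy between the separate, relaxed molecules of the two sides at B3LYP/6-31G(d)//B3LYP-D3(BJ)/def2-SVP in the gas phase. They continue with a -37.9 kcal/mol reaction energy in electronic energy between the separate, relaxed molecules of the two sides at M06-2X/6-311+G(d,p)//B3LYP-D3(BJ)/def2-SVP in the gas phase and a -36.9 kcal/mol reaction energy in electronic energy between the separate, relaxed molecules of the two sides at M06-2X/def2-TZVP//B3LYP-D3(BJ)/def2-SVP in the gas phase. They end with a -39.4 kcal/mol reaction energy in electronic energy between the separate, relaxed molecules of the two sides at PBE0-D3(BJ)/def2-SVP//B3LYP-D3(BJ)/def2-SVP in the gas phase and a -39.9 kcal/mol reaction energy in electronic energy between the separate, relaxed molecules of the two sides at PBE0-D3(BJ)/def2-TZVP//B3LYP-D3(BJ)/def2-SVP in the gas phase.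

How do the barriers stand against that of the geometry's own level? Going from B3LYP-D3(BJ)/def2-SVP to B3LYP/6-31G(d)//B3LYP-D3(BJ)/def2-SVP, in electronic energy in the gas phase, moves the barrier, counted from the reactant at its lowest located minimum, by 0.7 kcal/mol, which counts as about the same. Going from B3LYP-D3(BJ)/def2-SVP to M06-2X/6-311+G(d,p)//B3LYP-D3(BJ)/def2-SVP, in electronic energy in the gas phase, raises the barrier, counted from the reactant at its lowest located minimum, by 5.7 kcal/mol. Going from B3LYP-D3(BJ)/def2-SVP to M06-2X/def2-TZVP//B3LYP-D3(BJ)/def2-SVP, in electronic energy in the gas phase, raises the barrier, counted from the reactant at its lowest located minimum, by 6.2 kcal/mol. Going from B3LYP-D3(BJ)/def2-SVP to PBE0-D3(BJ)/def2-SVP//B3LYP-D3(BJ)/def2-SVP, in electronic energy in the gas phase, raises the barrier, counted from the reactant at its lowest located minimum, by 2.6 kcal/mol. Going from B3LYP-D3(BJ)/def2-SVP to PBE0-D3(BJ)/def2-TZVP//B3LYP-D3(BJ)/def2-SVP, in electronic energy in the gas phase, raises the barrier, counted from the reactant at its lowest located minimum, by 1.2 kcal/mol.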